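The first thought on seeing `C[N:6](N)[CH2:3][CH:9](N)[C:1]#N>>N[CH:9]=[CH2:3].C[N:6](N)[C:1]#N` is of atoms changing partners. C3-N6 breaks, N6-C1 forms and C9-C1 breaks. C9-C3 rises to a double bond. The products as drawn are `[CH2:3]=[CH:9]N` and `C[N:6](N)[C:1]#N`. The reacting atoms N6, C3, C9 and C1 form a ring of four atoms at the transition state.

The forecaster reasoned that this was a four-centre fragmentation. It reasoned that a single concerted rearrangement of four electrons would be thermally unfavourable. Some relief might come from the cyano carbon C1, since the forecaster argued that N6 could add to it in a nucleophilic fashion. The amino group on C9 should donate into the developing double bond, and it should support positive character on C9 as that carbon parts from C1. The departing cyano fragment should be a good leaving unit, and the amino group on N6 should help N6 to add. Even so, the four-membered array and the loss of a carbon-carbon single bond would still cost energy that these effects could not repay in full. The forecaster concluded with one figure for the barrier. The forecaster thought that addition to the cyano group would be the easier part. It guessed one length for the forming N6-C1 bond and another for the breaking C3-N6 bond. The forecaster expected the step to be close to thermoneutral or mildly endothermic, so the transition state should be central.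

The calculation takes over from here. Energies are given in electronic energy at M06-2X/def2-TZVP//B3LYP-D3(BJ)/def2-SVP in the gas phase, unless something else is named, and a barrier is counted from the minimum at the reactant end of the path. How high is the saddle point? The calculation gives a barrier in electronic energy above the minimum at the reactant end of the path at M06-2X/def2-TZVP//B3LYP-D3(BJ)/def2-SVP in the gas phase that comes to 80.0 kcal/mol. The blind forecast of 52.0 kcal/mol for the barrier in electronic energy above the minimum at the reactant end of the path at M06-2X/def2-TZVP//B3LYP-D3(BJ)/def2-SVP in the gas phase came out 28.0 kcal/mol too low. For the whole step the computed path has a reaction energy in electronic energy between the minima at the two ends of the path at M06-2X/def2-TZVP//B3LYP-D3(BJ)/def2-SVP in the gas phase that comes to 14.0 kcal/mol.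

Next come the distances within the ring of four atoms. The forming bond reaches N6-C1 at 1.33 Å at the product end of the path, and the saddle point has N6-C1 at 1.52 Å at the transition state. The forecast of 1.95 Å for N6-C1 came out 0.43 Å too long. On the breaking side the path opens with C3-N6 at 1.44 Å at the reactant end of the path, and the saddle point has C3-N6 at 2.13 Å at the transition state. The forecast of 2.05 Å for C3-N6 came out 0.08 Å too short, which counts as a hit. The carbon-carbon bond to the cyano group runs from C9-C1 at 1.48 Å at the reactant end of the path to C9-C1 at 1.70 Å at the transition state.

How far has each bond come at the saddle point? By bond order is meant the Wiberg bond order in the IAO basis, by charge the IAO charge, at B3LYP-D3(BJ)/def2-SVP. The optimised structure carries an N6-C1 bond order of 0.82 at the transition state, a C9-C1 bond order of 0.67 and a C3-N6 bond order of 0.42. It also carries a C9-C3 bond order of 1.21. Of the two breaking bonds, the bond order of C9-C1 at the transition state, 0.67, is larger than that of C3-N6, 0.42. Counted as progress, N6-C1 stands at 68% of its change in bond order at the transition state, C9-C1 stands at 34% of its change in bond order and C3-N6 stands at 59% of its change in bond order. On average the three forming and breaking bonds stand at 54% of their change in bond order, and the same structure has a synchronicity of 0.82 at the transition state. As for the sequence, along the path C9-C1 lags behind N6-C1, and along the path the bonds change in one stage. The blind forecast that the transition state would be central holds: the saddle point is central.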